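What do the structures settle by themselves, before any energy enters? The step as drawn is `C/[CH:1]=[CH:5]/[CH:4]=[CH2:8].C[C:9](C=O)=[CH2:6]>>C[C@@H:1]1[CH:5]=[CH:4][CH2:8][C@:9](C)(C=O)[CH2:6]1`. In `C/[CH:1]=[CH:5]/[CH:4]=[CH2:8]`, a methyl group sits on C1 and C8 is a methylene end. In `C[C:9](C=O)=[CH2:6]`, C9 carries a methyl group and a formyl group, and C6 is a methylene end. As drawn, from left to right, this step is a Diels-Alder reaction. C8-C9 and C1-C6 are the two bonds that form. C4-C5 rises to a double bond. Each of C8-C4, C5-C1 and C9-C6 drops to a single bond. The product `C[C@@H]1C=CC[C@](C)(C=O)C1` holds a ring of six carbon atoms and keeps the formyl group and both methyl groups. The calculation finds an endo transition state, whose reacting atoms form a ring of six atoms, with the formyl group s-cis to the C9-C6 double bond.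

How high is the barrier to this ring closure? A sceptic wants two further answers with any figure: counted from what, and computed how? Does the figure stay put when either answer changes? Unless something else is named, barriers are counted from the separated molecules and given in electronic energy, in the gas phase, at ωB97M-V/def2-TZVP//B3LYP-D3(BJ)/def2-SVP. On those terms, the calculation yields a barrier of 20.0 kcal/mol at ωB97M-V/def2-TZVP//B3LYP-D3(BJ)/def2-SVP in the gas phase, in electronic energy, above the separated molecules.

Is the separated pair the one possible starting point? The two partners also form a complex, a minimum at the reactant end of the path. The same saddle point then stands at a barrier of 18.4 kcal/mol at ωB97M-V/def2-TZVP//B3LYP-D3(BJ)/def2-SVP in the gas phase, in electronic energy, above the complex of the two partners. What separates the two zeros on the surface where the geometries were optimised? The barrier in electronic energy at B3LYP-D3(BJ)/def2-SVP in the gas phase counted from the complex of the two partners and that counted from the separated molecules lie 0.3 kcal/mol apart, which counts as about the same. Keep basis-set superposition in mind: with a double-zeta basis, partners that sit close use each other's basis functions, so the complex and the saddle point both come out a few kcal/mol too low relative to the separated molecules.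

The next thing to test is the method of calculation, with the structures left untouched. What does each method give for one and the same set of geometries? On the geometries optimised at B3LYP-D3(BJ)/def2-SVP, the saddle point's and those of the minima on both sides, the barrier in electronic energy above the separated molecules in the gas phase comes to 13.4 kcal/mol at B3LYP-D3(BJ)/def2-SVP, 19.1 kcal/mol at M06-2X/def2-TZVP, 17.1 kcal/mol at ωB97X-D/def2-SVP and 20.0 kcal/mol at ωB97M-V/def2-TZVP. How large is each shift against the method that produced the geometries? From B3LYP-D3(BJ)/def2-SVP to M06-2X/def2-TZVP//B3LYP-D3(BJ)/def2-SVP the barrier, counted from the separated molecules, rises by 5.7 kcal/mol; both barriers are in electronic energy in the gas phase. For the second comparison, from B3LYP-D3(BJ)/def2-SVP to ωB97X-D/def2-SVP//B3LYP-D3(BJ)/def2-SVP the barrier, counted from the separated molecules, rises by 3.7 kcal/mol; both barriers are in electronic energy in the gas phase.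

Where does the step lead, once both new bonds stand in the ring? The step shows a reaction energy of -34.3 kcal/mol at B3LYP-D3(BJ)/def2-SVP in the gas phase, in electronic energy, between the minima at the two ends of the path. The path has a reaction energy of -38.2 kcal/mol at ωB97M-V/def2-TZVP//B3LYP-D3(BJ)/def2-SVP in the gas phase, in electronic energy, between the minima at the two ends of the path.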